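Look at this step with me: `FC(F)(F)c1cccc[n:9]1.FC(F)(F)[C:7](=[O:6])[O:4][OH:3]>>FC(F)(F)c1cccc[n+:9]1[O-:3].FC(F)(F)[C:7]([OH:6])=[O:4]`. The step drawn here, read from left to right, is an oxidation of a pyridine at nitrogen to its N-oxide by a peracid.

Which bonds have to be made, and which broken? On the product side you find two new bonds, N9-O3 and H3-O6. Two bonds of the reactant side are gone, O3-H3 and O3-O4. Now take the molecules one at a time. What is the partner on the left? It is a six-membered ring of five carbons and the nitrogen N9, with a trifluoromethyl group on the ring carbon next to N9. The other ring neighbour of N9 is a carbon that bears a hydrogen. And the second partner? That is the peracid. C7 carries another trifluoromethyl group, a double bond to O6 and a single bond to O4; O4 is joined to O3, and O3 bears H3. Where do the atoms go? O3 passes from O4 to N9, and H3 passes from O3 to O6. What do you see at N9 on the product side? N9 now has three neighbours and a formal positive charge, and O3, bonded to N9 alone, has a formal negative charge. The second product is trifluoroacetic acid. In it, C7-O6 drops to a single bond and O4-C7 rises to a double bond.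

A reaction energy is the difference between the separate, relaxed molecules of the two sides; the comparison is of electronic energies in the gas phase; one set of geometries, optimised at B3LYP-D3(BJ)/def2-SVP, serves both levels. For this step the calculation gives a reaction energy of -26.0 kcal/mol at B3LYP-D3(BJ)/def2-SVP and of -23.8 kcal/mol at B3LYP-D3(BJ)/def2-TZVP; that is a shift of +2.2 kcal/mol. In this class, with 58 steps counted, the shift has its median at +1.0 kcal/mol; +0.8 kcal/mol to +1.5 kcal/mol holds eight of ten; among those counted, this step lies over that span. On a further step of the class, the reaction energy at B3LYP-D3(BJ)/def2-TZVP is estimated as the one at B3LYP-D3(BJ)/def2-SVP plus 1.0 kcal/mol, give or take 0.5 kcal/mol (how far that span reaches from its median); what the margin covers is the shift's spread among the counted steps, not the error of either level. On this step: -26.0 kcal/mol plus 1.0 kcal/mol gives -25.0 kcal/mol, against -23.8 kcal/mol at B3LYP-D3(BJ)/def2-TZVP; the two values lie 1.2 kcal/mol apart, outside the margin; if the 1.0 kcal/mol is left out, the gap comes to 2.2 kcal/mol.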